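Follow the reaction `[N-:2]=[N+:1]=[O:6].CC(C)O[CH:4]=[C:7](C)C>>CC(C)O[C@H:4]1[N:2]=[N:1][O:6][C:7]1(C)C` along its path from the reactant end to the product end, and state where the transition state lies and how high the barrier is.

At the reactant end stand the two molecules as drawn. The step drawn here, read from left to right, is a 1,3-dipolar cycloaddition of nitrous oxide to an alkene.

Nitrous oxide is `[N-:2]=[N+:1]=[O:6]`, a chain of three atoms. N1 sits in the middle and carries the formal positive charge, N2 sits at one terminus and carries the formal negative charge, and O6 sits at the other terminus. N1 is joined to each of its two neighbours by a double bond. The alkene is `CC(C)O[CH:4]=[C:7](C)C`. Its double bond joins C4 and C7. C4 carries one hydrogen and the oxygen of the isopropoxy group, and C7 carries two methyl groups.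

The right-hand side is `CC(C)O[C@H:4]1[N:2]=[N:1][O:6][C:7]1(C)C`, which holds a ring of five atoms: C4, N2, N1, O6 and C7. Reading the two sides against each other, two bonds form. O6-C7 joins the oxygen of nitrous oxide to the carbon with the two methyl groups, and N2-C4 joins the terminal nitrogen to the carbon with the isopropoxy oxygen. O6-N1 drops to a single bond, and C7-C4 drops to a single bond. N2-N1 is drawn double on both sides, and the formal charges are gone from the drawn ring.

The rest has to come from the path. Unless something else is named, an energy here is an electronic energy at B3LYP-D3(BJ)/def2-SVP in the gas phase, and a barrier is counted from the complex of the two partners. The bond orders are of Wiberg's kind, in the IAO basis. The path has a single stage.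

The pairs to watch are O6 with C7 and N2 with C4. The point at 1% of the stretch of the path in which the bonds change has an electronic energy at B3LYP-D3(BJ)/def2-SVP in the gas phase of 15.7 kcal/mol above the complex of the two partners, with 2.48 Å for O6-C7 (bond order 0.04), 2.47 Å for N2-C4 (0.05).

Where does the transition state lie? The transition state comes at 42% of the stretch of the path in which the bonds change.

Is that early or late? Early or late is judged here by the bond orders: on average the two forming bonds have come 38% of their way at the transition state (early under 40%, late over 60%), which makes it early; the place on the way, in per cent of the stretch, is a second measure.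

What do O6-C7 and N2-C4 look like at the transition state? The point at 42% of the stretch of the path in which the bonds change has an electronic energy at B3LYP-D3(BJ)/def2-SVP in the gas phase of 28.5 kcal/mol above the complex of the two partners, with 2.11 Å for O6-C7 (bond order 0.30), 2.06 Å for N2-C4 (0.40).

How high is the barrier? The calculation gives a barrier above the complex of the two partners, in electronic energy at B3LYP-D3(BJ)/def2-SVP in the gas phase that comes to 28.5 kcal/mol. Beside it stands a barrier above the complex of the two partners, in electronic energy at ωB97M-V/def2-TZVP//B3LYP-D3(BJ)/def2-SVP in the gas phase that comes to 33.3 kcal/mol.

The atoms to look at now are again O6, C7, N2 and C4. The point at 100% of the stretch of the path in which the bonds change has an electronic energy at B3LYP-D3(BJ)/def2-SVP in the gas phase of 0.1 kcal/mol above the complex of the two partners, with 1.56 Å for O6-C7 (bond order 0.83), 1.54 Å for N2-C4 (0.91).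

At 100% of that stretch the path is not yet at its end: the energy there lies 3.3 kcal/mol above the minimum at the product end of the path. The path as a whole comes out with a reaction energy of -3.2 kcal/mol between the minima at the two ends of the path, in electronic energy at B3LYP-D3(BJ)/def2-SVP in the gas phase.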